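`Clc1cccnc1N([C:8](=[O:2])[N:5]1[CH2:1][CH2:6][CH:4]([CH2:9][CH2:3]1)[c:7]1cnn2cccnc21)[C@H]1CNCCC1`

I begin beside the ring. On N5 sits C8, a carbonyl carbon double-bonded to O2, and C8 carries a further nitrogen that bears a chloropyridine and another piperidine. On C4 sits C7, a carbon of a fused aromatic bicycle rich in nitrogen. I draw the whole molecule. `Clc1cccnc1N([C:8](=[O:2])[N:5]1[CH2:1][CH2:6][CH:4]([CH2:9][CH2:3]1)[c:7]1cnn2cccnc21)[C@H]1CNCCC1`

Now I find the part that moves. It is the six-membered ring N5, C1, C6, C4, C9, C3, with C4 across from N5. C1 and C3 flank the nitrogen, and C6 and C9 flank C4. The motion is a piperidine ring moving out of its chair. Every bond stays in place, and the ring folds about its atoms. Both geometries and energies come from OrbMol v2, a neural network potential.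

The drawing leaves me with questions. Where does C7 stand at the start? What shape does the ring reach at the end? How puckered is it at the top? How far does the group on N5 tilt there?

I take them in order. In the chair, C7 on C4 is equatorial. The two minima are a chair and a twist-boat. The ring's puckering amplitude reads 0.58 Å at the top, against 0.55 Å in the chair and 0.76 Å in the twist-boat. At the top the tilt about C8-N5, counted from flat, comes to about 30°. The potential aims to copy ωB97M-V in def2-TZVPD.

I turn to the energies now.

Values are gas-phase electronic energy, counted from the starting form. The ring makes a climb of 10.4 kcal/mol to the saddle point. A single starting conformer underlies the barrier. The second minimum sits 6.1 kcal/mol above the first. The twist-boat then faces a return barrier of 4.3 kcal/mol. I note the edge of this walk. Other ways out of this chair, and the other chair, were not computed.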